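Which alkyne carbon does the ethyl-bearing carbon of `[CH2-][N+]#CCC` bond to when it meets `C#CC(F)(F)F`?

The answer begins with the atoms. In `CC[C:3]#[N+:9][CH2-:8]`, C3 carries the ethyl group, C8 is a methylene end with a formal negative charge, and N9 joins the two. In `FC(F)(F)[C:1]#[CH:6]`, C1 carries the trifluoromethyl group and C6 carries a hydrogen. Each end of the three-atom chain must find one alkyne carbon, and two orientations are open.

The substituted carbon at unsubstituted carbon path, `CC[C:3]#[N+:9][CH2-:8].FC(F)(F)[C:1]#[CH:6]>>CC[C:3]1=[N:9][CH2:8][C:1](C(F)(F)F)=[CH:6]1`, joins C3 to C6 and C8 to C1: C3-C6 and C8-C1 form, and the product is `CC[C:3]1=[N:9][CH2:8][C:1](C(F)(F)F)=[CH:6]1`. There the trifluoromethyl group stands on C1, the ring atom bonded to C8. The substituted carbon at substituted carbon path, `CC[C:3]#[N+:9][CH2-:8].FC(F)(F)[C:1]#[CH:6]>>CC[C:3]1=[N:9][CH2:8][CH:6]=[C:1]1C(F)(F)F`, joins C3 to C1 and C8 to C6: C3-C1 and C8-C6 form, and the product is `CC[C:3]1=[N:9][CH2:8][CH:6]=[C:1]1C(F)(F)F`. There the trifluoromethyl group stands on C1, the ring atom bonded to C3. Both products hold a five-membered ring of C3, N9, C8, C1 and C6, and in both the triple bond between C1 and C6 drops to a double bond, as does the triple bond between C3 and N9.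

How far have the new bonds come at each transition state? What barrier does each path show? Are the two new bonds of a path equally far along?

For the progress of the bonds, bond orders are Wiberg bond orders in the IAO basis, at B3LYP-D3(BJ)/def2-SVP. Now the new bonds of each orientation in turn. C3-C6 stands at 16% of its change in bond order at the transition state of the substituted carbon at unsubstituted carbon path, and C8-C1 stands at 14% of its change in bond order. The other orientation has its own pair: C3-C1 stands at 13% of its change in bond order at the transition state of the substituted carbon at substituted carbon path, and C8-C6 stands at 13% of its change in bond order.

The barriers come next. The level is ωB97M-V/def2-TZVP//B3LYP-D3(BJ)/def2-SVP in the gas phase and the energies are given in electronic energy, unless something else is named; a barrier is counted from the separated molecules. As for the two barriers, from the substituted carbon at substituted carbon path to the substituted carbon at unsubstituted carbon path the barrier in electronic energy above the separated molecules at ωB97M-V/def2-TZVP//B3LYP-D3(BJ)/def2-SVP in the gas phase goes up by 1.1 kcal/mol, from -0.3 kcal/mol to 0.8 kcal/mol. On the verdict between them, the substituted carbon at substituted carbon path is favoured over the substituted carbon at unsubstituted carbon path, of the paths computed.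

What sets the two transition states apart? Are the new bonds of each path equally far along? C8-C6 and C3-C1 are about equally far along at the transition state of the substituted carbon at substituted carbon path, and at the transition state of the substituted carbon at unsubstituted carbon path, C3-C6 and C8-C1 are about equally far along. Where do the transition states stand on their paths? The transition state is early in both paths. Side by side, the two paths are about the same in the mean share of their change in bond order that the two forming bonds have made and the synchronicity, all at the transition state. Do the two products differ in energy? The reaction energy in electronic energy between the separate, relaxed molecules of the two sides at ωB97M-V/def2-TZVP//B3LYP-D3(BJ)/def2-SVP in the gas phase on the substituted carbon at substituted carbon path, -104.8 kcal/mol, and that on the substituted carbon at unsubstituted carbon path, -104.3 kcal/mol, are about the same. Finally, what of the method used for the geometries? The barrier in electronic energy above the separated molecules at B3LYP-D3(BJ)/def2-SVP in the gas phase on the substituted carbon at substituted carbon path, -3.3 kcal/mol, is lower than that on the substituted carbon at unsubstituted carbon path, -1.9 kcal/mol.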